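`C[C:9](=O)[C@@H:6](C)N[CH:2]=[C:8](C)C`

C6 carries a methyl group, a hydrogen, the nitrogen and the acetyl carbon C9, while C8 carries two methyl groups and a double bond to C2 in the step `C[C:9](=O)[C@@H:6](C)N[CH:2]=[C:8](C)C>>C[C:9](=O)[C:8](C)(C)[C@H:2]1N[C@@H:6]1C`. By its class are meant the steps of two public data sets, computed anew, that share its pattern of bonds formed, broken and changed in order between the same elements. The reactant is an enamine with a hydrogen on its nitrogen, and that nitrogen links two carbon fragments. On one side stands C2, a vinylic carbon with one hydrogen; its partner C8 has no hydrogen. On the other side stands C6, drawn with a defined configuration, and beside it the ketone carbon C9, which bears a methyl group and a doubly bonded oxygen. The reacting atoms are four carbons: C2, C6, C8 and C9. The nitrogen lies between C2 and C6 and is not among them: both of its bonds to carbon remain in the product, and reactant and product are isomers. Among the four carbons, two bonds form and one breaks, and a further bond changes its order. C6-C2 forms, which joins the two carbons attached to the nitrogen. C6-C9 breaks and C9-C8 forms, so the acetyl group leaves C6 and ends up on C8. C8-C2 drops to a single bond. At the saddle point the reacting atoms form a ring of four atoms. The product is an aziridine, with a new three-membered ring of C2, C6 and the nitrogen, which keeps its hydrogen. Both ring carbons are drawn with a defined configuration. C6 now bears its methyl group and hydrogen in the ring, and C8 is a quaternary carbon with two methyl groups and the acetyl group, attached to the ring at C2.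

Both barriers are electronic energies in the gas phase, counted from the minimum at the reactant end of the path, on geometries from B3LYP-D3(BJ)/def2-SVP. This step's barrier is 75.9 kcal/mol at M06-2X/def2-TZVP and 76.5 kcal/mol at ωB97M-V/def2-TZVP: it moves by +0.6 kcal/mol. The 256 steps of its class computed alike show +0.8 kcal/mol in the median for that change, eight of ten between -0.4 kcal/mol and +2.1 kcal/mol: this step lies inside that span. Add the class's median to a barrier at M06-2X/def2-TZVP: in eight of ten or more of these steps the sum lay within 1.3 kcal/mol of the barrier at ωB97M-V/def2-TZVP; on a next step of the class allow for as much. For this step the sum is 76.7 kcal/mol and the barrier at ωB97M-V/def2-TZVP 76.5 kcal/mol: 0.2 kcal/mol apart, within the allowance; without the median added the miss is 0.6 kcal/mol; this step is one of the 256 steps counted.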